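Which bonds change in this step, and what sits at its reacting atoms? The groups on those atoms can be read off the drawing `C[S@@:3]([CH2:6][CH3:5])=[N:9]C(=O)OC1CCC1>>[CH2:5]=[CH2:6].C[S:3][NH:9]C(=O)OC1CCC1`. As drawn, from left to right, this step is a syn elimination of a sulfilimine over five centres, the nitrogen taking the beta hydrogen, giving an alkene and a sulfenamide.

In the reactant, S3 has three partners: a methyl group, the ethyl group through its methylene carbon C6, and N9, drawn with a double bond to S3. S3 is drawn as a stereocentre. N9 has one further substituent, a carbonyl carbon, and this carbon also carries an oxygen bonded to a cyclobutane ring of four carbons. C6 bears two hydrogens and C5. C5 is the methyl end of the ethyl group, with three hydrogens, and H5 is one of them. H5 passes from C5 to N9: H5-C5 breaks and H5-N9 forms. C6-S3 breaks as well. C5-C6 rises to a double bond, and the two carbons leave as ethene. In the sulfenamide, S3 has two partners and a single bond to nitrogen, and N9 bears the former H5 and the carbonyl carbon.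

The structures are the gas-phase ones throughout, and a solvent model is laid on them in single-point calculations; the barriers told here are electronic energies, all at B3LYP-D3(BJ)/def2-SVP; each barrier stands above the reactant at its lowest located minimum. From the gas phase to a conductor-like polarizable continuum model of toluene this step's barrier goes from 25.8 kcal/mol to 26.7 kcal/mol, a shift of +0.9 kcal/mol with the change of medium. Across the 95 steps counted in this class, the shift of the barrier has +1.9 kcal/mol as its median and +0.7 kcal/mol to +2.5 kcal/mol as the span of eight in ten; this step belongs to those counted and lies within that span. When a further step of the class is taken up, to get the barrier in the conductor-like model of toluene, add 1.9 kcal/mol to the one in the gas phase, the margin being 1.2 kcal/mol (so far does the span reach from its median); the margin speaks of the shift alone and leaves open whether the continuum model is right; more than half of the median shift is margin here (1.2 kcal/mol of 1.9 kcal/mol): the direction carries to a further step, the size much less so. With this step's own numbers the rule reads 25.8 kcal/mol plus 1.9 kcal/mol, or 27.7 kcal/mol, while the conductor-like model of toluene gives 26.7 kcal/mol, a distance of 1.0 kcal/mol, inside the margin; without the 1.9 kcal/mol of the rule the gap is 0.9 kcal/mol, the smaller of the two: here the 1.9 kcal/mol takes the estimate further off. B3LYP-D3(BJ)/def2-SVP puts this step's gas-phase barrier too low: on the same geometries ωB97M-V/def2-TZVP gives 36.0 kcal/mol.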